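`C[C:4]#[N+:6][CH2-:9].CCC(=O)/[CH:2]=[CH:1]\C>>CCC(=O)[C@H:2]1[C:4](C)=[N:6][CH2:9][C@H:1]1C`

`C[C:4]#[N+:6][CH2-:9].C/[CH:1]=[CH:2]\C(F)(F)F>>C[C:4]1=[N:6][CH2:9][C@H:1](C)[C@@H:2]1C(F)(F)F`

One class holds both reactions shown: taken from left to right as drawn, either one is a 1,3-dipolar cycloaddition of a nitrile ylide to an alkene.

The single change between the two drawings is the group on C2: the propanoyl member has a propanoyl group there, the trifluoromethyl member a trifluoromethyl group. On the left-hand side of each reaction stand two separate molecules. One is the nitrile ylide, a chain of C4, N6 and C9, with a methyl group on C4, a triple bond from C4 to N6, a positive charge on N6 and a negative charge on the methylene end C9. The other is an alkene, C1 double-bonded to C2, with a methyl group on C1 and the varied group on C2. On the right-hand side of each stands one molecule, a five-membered ring holding one nitrogen, and the drawn charges are gone. Two bonds form in both members: C4-C2 and C9-C1. C2-C1 drops to a single bond, and the carbon-nitrogen triple bond of the ylide stands as a double bond in the ring. The varied group sits directly on C2 on both sides, an atom whose bonds change: on the left it is attached to an alkene carbon, on the right to the ring carbon that carries the new C4-C2 bond. In the propanoyl member it is joined through its carbonyl carbon, in the trifluoromethyl member through the carbon that bears the three fluorines.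

What is compared throughout is the electronic reaction energy at B3LYP-D3(BJ)/def2-SVP; right-hand side less left-hand side, taken between the separate, relaxed molecules of the two sides: that is either member's reaction energy; the same structures, those optimised in the gas phase, are used in both media; a difference of 1.0 kcal/mol or less is too close to call; above that, the lower reaction energy is the more negative or less positive one.

For the reaction energy in the gas phase the calculation returns -68.3 kcal/mol for the propanoyl member and -73.7 kcal/mol for the trifluoromethyl member; the two differ by 5.4 kcal/mol, with the trifluoromethyl member the lower.

In a conductor-like polarizable continuum model of acetonitrile, -68.6 kcal/mol is computed as the reaction energy of the propanoyl member, -73.0 kcal/mol as that of the trifluoromethyl member: the trifluoromethyl member is lower in reaction energy by 4.4 kcal/mol.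

On paper, the trifluoromethyl member's reaction forwards and the propanoyl member's backwards add up to an exchange, whose energy is the trifluoromethyl member's reaction energy less the propanoyl member's.

The propanoyl member's reaction energy shifts by -0.3 kcal/mol between the gas phase and the conductor-like model of acetonitrile; the trifluoromethyl member's shifts by +0.7 kcal/mol; with its sign, the difference is -5.4 kcal/mol before and -4.4 kcal/mol after the change, 1.0 kcal/mol apart.

For 328 counted pairs from 315 reactions of the class, signs aside, the median is 0.5 kcal/mol for a reaction energy's shift and 0.4 kcal/mol for a difference's change, and 0.7 kcal/mol bounds the change in eight pairs out of ten; of 225 pairs with a lower member in the gas phase, that member is still the lower in the conductor-like model of acetonitrile in 216, the other one in none, and the call is too close in 9; this pair is one of the pairs counted for the class.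

For one more pair from the class, take the difference as it stands in the gas phase and use that value in the conductor-like model of acetonitrile: eight pairs out of ten stay within 0.7 kcal/mol; the lower member stays the lower in 216 of 225 pairs that can be ranked; single reaction energies are shifted more, but less than twice as much: 0.5 kcal/mol against 0.4 kcal/mol in the median; the accuracy of the continuum model is not what these counts test.

Held against that rule, this pair's difference changes by 1.0 kcal/mol, outside the rule's 0.7 kcal/mol; the ranking is the same both times: the trifluoromethyl member lies lower in the gas phase and in the conductor-like model of acetonitrile.

How often such an estimate holds was counted on some computed cases of the class; for further cases it may hold less often.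

B3LYP-D3(BJ)/def2-SVP puts the gas-phase reaction energies too high: on the same geometries ωB97M-V/def2-TZVP gives -76.5 kcal/mol for the propanoyl member and -79.2 kcal/mol for the trifluoromethyl member.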